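How does the ketene `CC[CH:8]=[C:9]=O` join the aldehyde `COC(=O)OC[CH:6]=[O:2]` to give `CC[C@@H]1C(=O)O[C@H]1COC(=O)OC`, and what does that step cost?

Start with what is drawn, and look at the groups around the reacting atoms. In the ketene, C8 carries an ethyl group and one hydrogen, and it is double-bonded to C9. C9 in turn carries a second double bond, to its own oxygen. In the aldehyde, C6 carries one hydrogen and a methylene group, and that methylene leads through an oxygen to the methyl carbonate end of the molecule. O2 is the aldehyde oxygen, double-bonded to C6.

The product has a four-membered ring. Its ring atoms are C8, C9, O2 and C6, with the ethyl group on C8, the carbonate chain on C6 and a carbonyl oxygen on C9. So two bonds form, C8-C6 and C9-O2, while C8-C9 drops to a single bond and C6-O2 drops to a single bond.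

From the structures alone, the forecaster reasoned that C9 would be the electrophilic site of the ketene. The forecaster expected O2 to act as the nucleophile and bring a lone pair to C9. It reasoned that C9-O2 would therefore change before C8-C6. The forecaster thought negative charge would then gather on C8, and that C8 would close the ring onto C6. The forecaster pictured this as a path in two stages, with ring closure as a distinct second phase. The forecaster judged that the transition state would lie centrally on the path. It also guessed a figure for the barrier, expecting both partners to distort.

Now walk along the path. What follows is electronic energy at B3LYP-D3(BJ)/def2-SVP in the gas phase wherever nothing else is named, with each barrier counted from the complex of the two partners. By bond order is meant the Wiberg bond order in the IAO basis, by charge the IAO charge.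

Near the reactant end, the two new contacts are the things to look at: at 3% of the stretch of the path in which the bonds change the electronic energy at B3LYP-D3(BJ)/def2-SVP in the gas phase is 11.1 kcal/mol above the complex of the two partners, with C8-C6 at 2.61 Å (bond order 0.06), C9-O2 at 2.31 Å (0.06).

Next, look for the top of the climb. Where does it lie? The transition state comes at 37% of the stretch of the path in which the bonds change. On that position, the blind forecast that the transition state would be central does not hold: judged by how far the bond changes have come, the transition state is early.

How high is this saddle point? The calculation finds a 22.8 kcal/mol barrier in electronic energy above the complex of the two partners at B3LYP-D3(BJ)/def2-SVP in the gas phase. Beside it stands a 25.5 kcal/mol barrier in electronic energy above the complex of the two partners at ωB97M-V/def2-TZVP//B3LYP-D3(BJ)/def2-SVP in the gas phase. The blind forecast of 28.0 kcal/mol for the barrier in electronic energy above the complex of the two partners at B3LYP-D3(BJ)/def2-SVP in the gas phase was 5.2 kcal/mol too high.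

Do the two new bonds change together or one after the other? Take the midpoint of each bond's change. C9-O2 reaches half of its change at 43% of the stretch of the path in which the bonds change. C8-C6 reaches half of its change at 47% of that stretch. The sequence: the blind forecast that C9-O2 would change before C8-C6 along the path stays open: the calculation does not settle it. The forecast that the path would run in two stages does not hold: along the path the bonds change in one stage.

Finally, go to the product end and look at the same two contacts in the finished ring: at 98% of the stretch of the path in which the bonds change the electronic energy at B3LYP-D3(BJ)/def2-SVP in the gas phase is 12.8 kcal/mol below the complex of the two partners, with C8-C6 at 1.61 Å (bond order 0.93), C9-O2 at 1.39 Å (0.97).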